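The drawn reaction `[CH2:5]=[N+:7]=[N-:2].C1CC[C:1](C2OCCO2)=[CH:6]C1>>C1CC[C@:1]2(C3OCCO3)[CH2:5][N:7]=[N:2][C@@H:6]2C1` places the dioxolane ring on the alkene carbon C1 and one hydrogen on its neighbour C6, and each of these carbons is joined to one further carbon of a six-membered ring. The other partner has a methylene end, C5, joined to the central nitrogen N7, and a terminal nitrogen, N2. As drawn, from left to right, this step is a 1,3-dipolar cycloaddition of a diazo compound to an alkene. Two bonds must form, C5-C1 and N2-C6, and they close a five-membered ring of C1, C5, N7, N2 and C6 fused to the six-membered ring. C1-C6 drops to a single bond; C5-N7 drops to a single bond.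

The forecaster reasoned that this alkene was a sluggish partner for the dipole. It reasoned that the acetal group would withdraw weakly by induction and would not lower the empty orbital of the alkene the way a conjugating group could. The forecaster expected a further cost at the substituted carbon C1, where C5 must bond. The barrier should then lie somewhat above that of an activated alkene, though not dramatically above it. For the overall energy, the forecaster reasoned that two pi bonds would be traded for two new sigma bonds. The forecaster expected the diazo fragment to lose its charge separation. It thought the new ring and the centre at C1 would temper the gain, and it expected a strongly downhill step all the same.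

Unless something else is named, barriers are counted from the separated molecules and given in electronic energy, in the gas phase, at ωB97M-V/def2-TZVP//B3LYP-D3(BJ)/def2-SVP. The calculation arrives at a barrier that comes to 18.6 kcal/mol above the separated molecules, in electronic energy at ωB97M-V/def2-TZVP//B3LYP-D3(BJ)/def2-SVP in the gas phase. The blind forecast of 17.0 kcal/mol for the barrier in electronic energy above the separated molecules at ωB97M-V/def2-TZVP//B3LYP-D3(BJ)/def2-SVP in the gas phase was 1.6 kcal/mol too low, which counts as a hit.

Level after level on the same structures (the saddle point and the minima on both sides, from B3LYP-D3(BJ)/def2-SVP), the barrier in electronic energy above the separated molecules in the gas phase reads 14.3 kcal/mol at B3LYP-D3(BJ)/def2-SVP, 12.9 kcal/mol at B3LYP-D3(BJ)/6-31G(d), 15.6 kcal/mol at M06-2X/6-31G(d), 18.5 kcal/mol at ωB97X-D/6-311+G(d,p) and 18.6 kcal/mol at ωB97M-V/def2-TZVP. Set against the geometry's own level, going from B3LYP-D3(BJ)/def2-SVP to B3LYP-D3(BJ)/6-31G(d)//B3LYP-D3(BJ)/def2-SVP, in electronic energy in the gas phase, lowers the barrier, counted from the separated molecules, by 1.4 kcal/mol. In the same comparison, going from B3LYP-D3(BJ)/def2-SVP to M06-2X/6-31G(d)//B3LYP-D3(BJ)/def2-SVP, in electronic energy in the gas phase, raises the barrier, counted from the separated molecules, by 1.3 kcal/mol. The series closes as follows: going from B3LYP-D3(BJ)/def2-SVP to ωB97X-D/6-311+G(d,p)//B3LYP-D3(BJ)/def2-SVP, in electronic energy in the gas phase, raises the barrier, counted from the separated molecules, by 4.2 kcal/mol.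

Continuum solvent comes last. For acetonitrile, going from the gas phase to a conductor-like polarizable continuum model of acetonitrile at B3LYP-D3(BJ)/def2-SVP, in electronic energy, raises the barrier, counted from the separated molecules, by 1.6 kcal/mol. A second treatment of that solvent completes the pair: going from the gas phase to the SMD (solvation model based on density) continuum model of acetonitrile at B3LYP-D3(BJ)/def2-SVP, in electronic energy, moves the barrier, counted from the separated molecules, by 1.0 kcal/mol: the two values count as about the same. For toluene, going from the gas phase to a conductor-like polarizable continuum model of toluene at B3LYP-D3(BJ)/def2-SVP, in electronic energy, moves the barrier, counted from the separated molecules, by 0.9 kcal/mol: the two values count as about the same. The second treatment of toluene completes the series: going from the gas phase to the SMD (solvation model based on density) continuum model of toluene at B3LYP-D3(BJ)/def2-SVP, in electronic energy, moves the barrier, counted from the separated molecules, by 0.7 kcal/mol: the two values count as about the same.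

The step ends with a reaction energy of -32.3 kcal/mol between the minima at the two ends of the path, in electronic energy at ωB97M-V/def2-TZVP//B3LYP-D3(BJ)/def2-SVP in the gas phase. The same path has a reaction energy of -24.4 kcal/mol between the minima at the two ends of the path, in electronic energy at B3LYP-D3(BJ)/def2-SVP in the gas phase. The two sides have a reaction energy of -38.7 kcal/mol between the separate, relaxed molecules of the two sides, in electronic energy at ωB97M-V/def2-TZVP//B3LYP-D3(BJ)/def2-SVP in the gas phase. The blind forecast of -36.0 kcal/mol for the reaction energy in electronic energy between the separate, relaxed molecules of the two sides at ωB97M-V/def2-TZVP//B3LYP-D3(BJ)/def2-SVP in the gas phase was 2.7 kcal/mol too high.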